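Look at the two reactants, `O[C:9](O)=[O:8]` and `C[CH2:5][OH:1]`, and at the product `C[CH2:5][O:8][C:9](O)(O)[OH:1]`. What would strike you on seeing them? The forecaster pictured a four-centre exchange in which a saturated carbon is handed from one oxygen to another inside a small ring. Let me set out the bookkeeping, which anyone can read off the drawings. O1-C9 forms. C5-O8 forms. C5-O1 breaks. The reacting atoms C5, O1, C9 and O8 close a ring of four atoms at the transition state, and the product side is one molecule.

How did the reasoning go from there? The forecaster reasoned that a carbon moving inside so small a ring could not use the backside approach that makes ordinary substitution at a saturated carbon affordable. It reasoned that the three atoms around the migrating carbon would be bent out of any linear arrangement. The forecaster argued that the carbon-oxygen single bond to be given up is strong, and that the carbonyl double bond to be sacrificed is strong as well. The new bonds were expected to be only partly made at the top, so the forecaster expected a costly climb. The two hydroxyl groups on the carbonic carbon were expected to give no help. The forecaster thought that the migrating carbon would sit between its two oxygens with the old bond already stretched, and that the hydroxyl oxygen would already be close to the carbonic carbon. From that it expected a transition state that comes late.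

Now to what the calculation gives. You want the geometry to begin with, and the saddle point shows O1-C9 at 1.49 Å and C5-O8 at 2.26 Å and C5-O1 at 2.13 Å at the transition state. What do bond orders add? A word on terms: by bond order is meant the Wiberg bond order in the IAO basis, by charge the IAO charge, at B3LYP-D3(BJ)/def2-SVP on the data set's geometries. The calculation gives O1-C9 with a bond order of 0.76 at the transition state, and C5-O8 with a bond order of 0.32. On how far each has changed: O1-C9 has made 79% of its change in bond order, and C5-O8 has made 34% of its change in bond order. For the bond that breaks, C5-O1 has made 67% of its change in bond order. For all three, the three forming and breaking bonds have made 60% of their change in bond order on average. The carbonyl bond of the drawing appears as C9-O8 with a bond order of 1.27.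

How high is the climb? Here you need a convention: energies are given in electronic energy at B3LYP-D3/TZVP in the gas phase, unless something else is named, and a barrier is counted from the separate reactants, each as the data set optimised it on its own. The RGD1 data set gives the energies, at B3LYP-D3/TZVP; ours, on the set's geometries, are the bond orders and charges, at B3LYP-D3(BJ)/def2-SVP; the set assigned the saddle point to this reaction with a trained classifier, and it reports no path followed from it at a DFT level. The calculation gives a barrier in electronic energy at B3LYP-D3/TZVP in the gas phase (above the separate reactants, each as the data set optimised it on its own) that comes to 60.1 kcal/mol. For the two sides it gives a -7.1 kcal/mol reaction energy in electronic energy at B3LYP-D3/TZVP in the gas phase (between the molecules of the two sides, each as the data set optimised it on its own). For the way back it gives a 67.2 kcal/mol reverse barrier in electronic energy at B3LYP-D3/TZVP in the gas phase (above the product as the data set optimised it on its own).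

That leaves the verdicts, item by item. On the barrier: the blind forecast of 60.0 kcal/mol for the barrier in electronic energy at B3LYP-D3/TZVP in the gas phase (above the separate reactants, each as the data set optimised it on its own) lies 0.1 kcal/mol under the calculated value and counts as a hit. On the character of the saddle point: the blind forecast that the transition state would be late holds: this is a late transition state. On the bond from the ethyl carbon to the carbonyl oxygen: the blind forecast of 2.05 Å for C5-O8 at the transition state is 0.21 Å shorter than the calculated value. On the bond from the ethyl carbon to its own hydroxyl oxygen: the forecast of 1.95 Å for C5-O1 is 0.18 Å shorter than the calculated value.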